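Student: If someone has only the drawn structures of this fragmentation, how close can they get to the barrier and to the shape of the saddle point?

Let us begin with what the forecaster could see. It had the reactant `C[N:7](N)/[C:2](N)=[CH:3]\[C:4](=O)O` and the two products, `C[N:7](N)[C:4](=O)O` and `N[C:2]#[CH:3]`. It was also told which bonds change: N7-C4 forms, C4-C3 breaks and N7-C2 breaks. It knew the method and the medium. It saw no energy, no length and no bond order from the calculation.

From the drawing anyone can read that N7 and an amino group both stand on C2, that C2 is double-bonded to C3, and that C3 carries the carboxyl carbon C4. In the products N7 is bonded to C4, and C2 and C3 are left as the two carbons of an alkyne that keeps the amino group.

The forecaster reasoned that the reactant is strongly stabilised by conjugation of the two nitrogens on C2 with the acid group through C3. It expected that this stabilisation would be given up on fragmentation, and that the alkyne would be a costly product. The forecaster judged the small ring of reacting atoms to be unfavourable for reorganising the electrons, and it expected the barrier to be very large for that reason. The forecaster concluded that a saddle point of such a reaction should look like the products, so it committed to a late transition state. For the lengths, the forecaster pictured C4 as an acyl-like unit that could accept the lone pair of N7. It therefore expected N7-C4 to be close to a bond in length, and it expected C4-C3 to be substantially stretched.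

The saddle point and the energies are the RGD1 data set's: electronic energies at B3LYP-D3/TZVP in the gas phase, each side as the set optimised it, each molecule on its own. The set assigned the saddle point to this reaction with a trained classifier and reports no path followed from it at a DFT level. Bond orders (Wiberg, IAO basis) and IAO charges are ours, at B3LYP-D3(BJ)/def2-SVP on the set's geometries.

Now the geometry of the four-membered ring of reacting atoms. The optimised saddle point has N7-C4 measuring 1.55 Å at the transition state. On this forming bond, the forecast of 1.65 Å for N7-C4 was 0.10 Å too long, which counts as a hit. Next to it the structure shows C4-C3 measuring 1.64 Å. The forecast of 2.05 Å for C4-C3 was 0.41 Å too long. The third changing bond appears as N7-C2 measuring 2.39 Å.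

The bond orders tell how much each bond has changed: N7-C4 has made 68% of its change in bond order, C4-C3 has made 29% of its change in bond order, and N7-C2 has made 85% of its change in bond order. Of the two breaking bonds, the bond order of C4-C3 at the transition state, 0.71, is larger than that of N7-C2, 0.16. Between C2 and C3 the calculation finds C2-C3 with a bond order of 2.03 at the transition state. As an overall figure, on average the three forming and breaking bonds stand at 61% of their change in bond order. Regarding the position of the saddle point, the blind forecast that the transition state would be late holds: the saddle point is late.

Then the energies. The two sides differ by a reaction energy of 43.8 kcal/mol. For the back reaction there is a reverse barrier of 39.3 kcal/mol above the separate products. In the forward direction the computed result is an 83.1 kcal/mol barrier above the reactant. As to that height, the blind forecast of 88.0 kcal/mol for the barrier was 4.9 kcal/mol too high.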